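I start with the drawing, before any number. I take the propanoyl case as drawn: `C[C:1](C)=[N+:6]=[N-:9].CCC(=O)[C:8](C)=[CH2:2]>>CCC(=O)[C@:8]1(C)[N:9]=[N:6][C:1](C)(C)[CH2:2]1`.

One partner is the same in all four members: `C[C:1](C)=[N+:6]=[N-:9]`. C1 carries two methyl groups and is joined to N6. N6 is joined to the terminal N9. N6 bears the formal plus charge, and N9 bears the formal minus charge. I commit to that chain of three atoms as one reacting unit.

The other partner is an alkene. C2 is a methylene end, with two hydrogens and no other group. C8 is the substituted end. It carries a methyl group in every member, plus one further group. That further group is the one thing that varies.

Now the bonds. Two bonds form: C1-C2 and N9-C8. C2-C8 drops to a single bond. C1-N6 drops to a single bond. The drawn product holds a ring of five atoms, C1, C2, C8, N9 and N6: `CCC(=O)[C@@:8]1(C)[CH2:2][C:1](C)(C)[N:6]=[N:9]1`. C1 keeps its two methyl groups in that ring. C8 keeps its methyl group and the varied group.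

Next, what differs. The varied group stands directly on a reacting atom, C8, and N9 must bond to that same carbon. In the propanoyl member, a carbonyl carbon is bonded straight to C8, and an ethyl group completes the ketone. The carbonyl is joined to the double bond with no atom between them. The propyl alkene is `[CH2:2]=[C:8](C)CCC`, with a straight chain of three carbons on C8. Then comes `[CH2:2]=[C:8](C)CC(=O)OC`, the (methoxycarbonyl)methyl case. There a methylene stands between C8 and the ester group, and the carbonyl carbon lies one atom away from C8. The cyclobutyl case is `[CH2:2]=[C:8](C)C1CCC1`. A ring of four carbons is attached directly to C8 through one ring carbon, and that ring carbon carries two further carbons.

I sort them two ways. By function, two members hold a carbonyl group, propanoyl and (methoxycarbonyl)methyl, and two hold carbon and hydrogen alone, propyl and cyclobutyl. By the atom bonded to C8, propanoyl has a carbonyl carbon, propyl and (methoxycarbonyl)methyl have a methylene, and cyclobutyl has a branching ring carbon.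

What would one expect from the structures alone? The forecaster reasoned that a dialkyl diazo compound would be a strongly nucleophilic dipole. The forecaster judged that the barrier would depend mainly on how low the accepting orbital of the alkene lay, and that it would depend secondarily on the room around C8. The ketone of the propanoyl member should lower that orbital strongly by conjugation, so this member should have the lowest barrier by a clear margin. The (methoxycarbonyl)methyl member should come second. Its conjugation would be lost, but an inductive pull through the methylene should still lower the orbital slightly. The propyl member should be a poor match for a nucleophilic dipole, and it should come third. The cyclobutyl member should be electronically much like propyl. Its branched ring should get in the way of the nitrogen at C8, so this member should have the highest barrier of the set.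

I turn to the calculation now: here the level is ωB97M-V/def2-TZVP//B3LYP-D3(BJ)/def2-SVP in the gas phase, energies are told in electronic energy and a barrier is measured from the separated molecules, save where something else is named.

As to the four barriers, the blind forecast that the barriers would rise in the order the propanoyl member, the (methoxycarbonyl)methyl member, the propyl member and the cyclobutyl member holds as far as the calculation tells them apart: in rising order of the barrier in electronic energy above the separated molecules at ωB97M-V/def2-TZVP//B3LYP-D3(BJ)/def2-SVP in the gas phase: the propanoyl member, 5.4 kcal/mol; the (methoxycarbonyl)methyl member, 11.6 kcal/mol; the cyclobutyl member, 12.7 kcal/mol, and the propyl member, 13.3 kcal/mol, about the same. The spread across the series comes to a range of 7.9 kcal/mol between the lowest and the highest value of the barrier in electronic energy above the separated molecules at ωB97M-V/def2-TZVP//B3LYP-D3(BJ)/def2-SVP in the gas phase in the series. For the geometry method alone, I note a range of 8.9 kcal/mol between the lowest and the highest value of the barrier in electronic energy above the separated molecules at B3LYP-D3(BJ)/def2-SVP in the gas phase in the series.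

Now the reaction energies. In rising order of the reaction energy in electronic energy between the separate, relaxed molecules of the two sides at ωB97M-V/def2-TZVP//B3LYP-D3(BJ)/def2-SVP in the gas phase: the (methoxycarbonyl)methyl member, -45.1 kcal/mol, and the cyclobutyl member, -45.0 kcal/mol, and the propyl member, -44.4 kcal/mol, about the same; the propanoyl member, -42.5 kcal/mol.

I want bond orders next: bond orders are Wiberg bond orders in the IAO basis, at B3LYP-D3(BJ)/def2-SVP. I place the saddle point on the path. The transition state is early in all four members.

I begin with N9-C8. In rising order of the share of its change in bond order that N9-C8 has made at the transition state: the propanoyl member, 20%; the (methoxycarbonyl)methyl member, 27%, and the cyclobutyl member, 27%, and the propyl member, 28%, about the same.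

Now the carbon-carbon side, one member at a time. C1-C2 stands at 37% of its change in bond order at the transition state of the propanoyl member, and on average the two forming bonds stand at 28% of their change in bond order. At the transition state of the propanoyl member, N9-C8 is less advanced than C1-C2.

I go on to the ester case, where C1-C2 stands at 37% of its change in bond order at the transition state of the (methoxycarbonyl)methyl member, and on average the two forming bonds stand at 32% of their change in bond order. The ring case is next: C1-C2 stands at 33% of its change in bond order at the transition state of the cyclobutyl member, and on average the two forming bonds stand at 30% of their change in bond order. The straight chain comes after it: C1-C2 stands at 33% of its change in bond order at the transition state of the propyl member, and on average the two forming bonds stand at 30% of their change in bond order.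

How evenly do the bonds change? The propanoyl ketone gives a synchronicity of 0.70 at the transition state of the propanoyl member. Beside it I set a synchronicity of 0.85 at the transition state of the (methoxycarbonyl)methyl member. The two hydrocarbon groups give a synchronicity of 0.90 at the transition state of the cyclobutyl member and a synchronicity of 0.91 at the transition state of the propyl member.

One distance remains, that of the forming C1-C2 bond. In rising order of the length of C1-C2 at the transition state: the propanoyl member, 2.18 Å, and the (methoxycarbonyl)methyl member, 2.19 Å, about the same; the cyclobutyl member, 2.26 Å, and the propyl member, 2.26 Å, about the same.

Does that distance go along with the barrier here?

Among the four members, in every pair that differs in both, the lower barrier in electronic energy above the separated molecules at ωB97M-V/def2-TZVP//B3LYP-D3(BJ)/def2-SVP in the gas phase goes with the shorter C1-C2 distance at the transition state; in one further pair the barrier differs though that distance does not.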